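A: The forecaster could see the structures and which bonds change, and it could see no number of the calculation. The reaction as drawn is `CC([C@@H]([C:4](=O)[O-:2])N=C(NN)NN)C.[CH2:5](c1ccc(cc1)F)[Br:3]>>N(C(=N[C@@H](C(C)C)[C:4](=O)[O:2][CH2:5]c1ccc(cc1)F)NN)N.[Br-:3]`

B: Who is who?

A: The substrate is `NNC(NN)=N[C@@H](C(C)C)[C:4]([O-:2])=O` and the fluorobenzyl bromide is `c1cc(F)ccc1[CH2:5][Br:3]`. O2 is a carboxylate oxygen of the substrate, C5 is the methylene carbon on the ring, and Br3 is bonded to C5.

B: And the bonds?

A: O2-C5 forms and C5-Br3 breaks. As drawn, the step is a displacement of halide from an alkyl halide by a carboxylate.

B: What did the forecaster make of the barrier?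

A: It reasoned that the ring next to C5 would lower the barrier by spreading charge at the transition state. The forecaster judged the carboxylate a fairly weak nucleophile. It thought that internal contacts from the hydrazinyl groups would tame the oxygen further, and it expected the partial loss of those contacts to raise the barrier somewhat. It expected the para fluorine and the isopropyl group to matter little.

B: And the lengths?

A: The forecaster expected a clearly downhill step and a somewhat early transition state. It also pictured a fairly open geometry at the benzylic carbon. C5-Br3 should be clearly stretched there, and O2-C5 should stay well longer than in the product.

B: How high does the calculation go?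

A: The geometries and energies were computed with OrbMol v2 (a neural network potential). The scale is gas-phase electronic energy, from the complex of both partners, if nothing else is said. For this step the calculation arrives at a barrier of 11.2 kcal/mol. The blind guess of 14.0 kcal/mol for the barrier proved 2.8 kcal/mol too high. The path was followed from a single starting conformer.

B: What do the bonds look like at the transition state?

A: GFN2-xTB yielded charges and Wiberg bond orders. The optimised structure has O2-C5 with a bond order of 0.29 at the transition state, C5-Br3 with a bond order of 0.50 and C4-O2 with a bond order of 1.41.

B: Where does the charge go?

A: The substrate has given up charge at the saddle point, and the fluorobenzyl bromide has taken up charge at the saddle point.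

B: Now the distances, bromine side.

A: The computed structures have C5-Br3 of length 1.99 Å at the path's reactant end and C5-Br3 at 2.42 Å at the transition state. The forecast of 2.38 Å for C5-Br3 came out 0.04 Å too short.

B: And the oxygen side?

A: Here the structures show O2-C5 at 1.46 Å in the path's last minimum and O2-C5 at 2.07 Å at the saddle. The forecast of 2.05 Å for O2-C5 ended up 0.02 Å too short. The potential approximates ωB97M-V in def2-TZVPD.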